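As drawn, the reactant `C[Si](C)(C)/[CH:1]=[CH:4]/[C:2](=[OH+])[CH:3]=[CH2:9]` carries a trimethylsilyl group on C1 and a protonated carbonyl group at C2. Its five chain carbons run in the order C1, C4, C2, C3, C9. C1 is doubly bonded to C4, and C3 is doubly bonded to C9, so C2 stands between two carbon-carbon double bonds. C9 is a methylene end with no substituent, whereas C1, the other end of the chain, holds the silyl group. The positive charge is drawn on the oxygen attached to C2.

The product `C[Si](C)(C)[C@H]1C=C(O)[CH+]C1` is drawn as a five-membered carbon ring. In its labelled form, `C[Si](C)(C)[C@@H:1]1[CH2:9][CH+:3][C:2](O)=[CH:4]1`, the silyl group is still on C1, C2 bears a hydroxyl group and is doubly bonded to C4, and the positive charge is drawn on C3. Reading across the two drawings, C9-C1 forms, and this is the one new bond of the step. C9-C3 drops to a single bond, and C4-C1 drops to a single bond.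

The drawings leave several matters open. How high is the barrier to this ring closure? Where along the path does the transition state lie? Does any intermediate stand between the two ends?

What follows is electronic energy at B3LYP-D3(BJ)/def2-SVP in the gas phase wherever nothing else is named, with each barrier counted from the minimum at the reactant end of the path. For the progress of the bonds, by bond order is meant the Wiberg bond order in the IAO basis.

The thing to watch along the path is the contact between the two chain ends, C9 and C1, given by its distance and its bond order. 4% into the stretch of the path in which the bonds change, the electronic energy at B3LYP-D3(BJ)/def2-SVP in the gas phase stands at 8.7 kcal/mol above the minimum at the reactant end of the path; C9-C1 is 2.68 Å long (bond order 0.09).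

The next place to look is the saddle point itself. Where on the path does it lie? In the calculation, the transition state lies at 64% of the stretch of the path in which the bonds change. Its character can be stated as well: judged by how far the bond changes have come, the transition state is central. For the new bond between the chain ends, C9-C1 is half changed at 66% of the stretch of the path in which the bonds change.

The height of this saddle point is the next matter. The calculation finds an 18.2 kcal/mol barrier in electronic energy above the minimum at the reactant end of the path at B3LYP-D3(BJ)/def2-SVP in the gas phase. Right beside it comes a 17.4 kcal/mol barrier in electronic energy above the minimum at the reactant end of the path at ωB97M-V/def2-TZVP//B3LYP-D3(BJ)/def2-SVP in the gas phase.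

Does the descent towards the ring pass through a further minimum? On this question the computed profile is plain: the path has a single stage.

What remains is the state of the contact between C9 and C1 at the product end of the stretch, with the five-carbon skeleton now closed. 99% into the stretch of the path in which the bonds change, the electronic energy at B3LYP-D3(BJ)/def2-SVP in the gas phase stands at 3.6 kcal/mol above the minimum at the reactant end of the path; C9-C1 is 1.62 Å long (bond order 0.94).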